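`CO[C:7](/[CH:1]=[CH:9]\[CH:3]=[CH2:6])=[CH2:8]>>CO[C:7]1=[CH:1][CH:9]=[CH:3][CH2:6][CH2:8]1` is the methoxy member, and `FC(F)(F)[C:7](/[CH:1]=[CH:9]\[CH:3]=[CH2:6])=[CH2:8]>>FC(F)(F)[C:7]1=[CH:1][CH:9]=[CH:3][CH2:6][CH2:8]1` is the trifluoromethyl member. The pair shown is made of two reactions of a single class: from left to right as drawn, a 6 pi electrocyclic ring closure each time.

The single change between the two reactions as drawn is the group on C7: a methoxy group in the methoxy member, a trifluoromethyl group in the trifluoromethyl member. The left-hand side of each reaction is an open chain of six carbon atoms, running C8, C7, C1, C9, C3, C6, with double bonds at C7-C8, C9-C1 and C6-C3 and a methylene end at C8 and at C6. The right-hand side of each reaction is a six-membered ring of carbon atoms that carries the group and has two double bonds. For both members, the bond present on the right-hand side and absent on the left-hand side is C6-C8, a new bond that joins the two chain ends. C7-C8, C9-C1 and C6-C3 each drop to a single bond, while C1-C7 and C3-C9 each rise to a double bond. The varied group is attached directly to C7 on both sides, and C7 is itself an atom whose bonds change: its double bond runs to C8 on the left-hand side and to C1 on the right-hand side. C7 also stands next to C8, one end of the new bond.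

At neither level is a structure relaxed again: reactants and products stand as optimised at B3LYP-D3(BJ)/def2-SVP; reaction energies are ranked with their signs, the more negative being the lower, and not ranked at 1.0 kcal/mol or less apart; one definition serves both members: right-hand side less left-hand side, taken between the reactant and the product, each at its lowest located minimum; only the level changes; the reaction energies stay electronic and in the gas phase. At B3LYP/def2-SVP, -17.9 kcal/mol is computed as the reaction energy of the methoxy member, -22.0 kcal/mol as that of the trifluoromethyl member: a difference of 4.1 kcal/mol, and the trifluoromethyl member lies lower. The methoxy member has a reaction energy of -19.3 kcal/mol at B3LYP-D3(BJ)/def2-SVP, the trifluoromethyl member one of -23.1 kcal/mol; the two differ by 3.8 kcal/mol, with the trifluoromethyl member the lower. The difference, the trifluoromethyl member's reaction energy less the methoxy member's, is what a formal exchange would cost or give: the trifluoromethyl member's reaction forwards together with the methoxy member's backwards. Between B3LYP/def2-SVP and B3LYP-D3(BJ)/def2-SVP the shifts in reaction energy are -1.4 kcal/mol for the methoxy member, -1.1 kcal/mol for the trifluoromethyl member; that takes the difference from -4.1 kcal/mol to -3.8 kcal/mol: a change of 0.3 kcal/mol. In this class, where 108 pairs of 88 reactions are counted, a pair's difference changes by a median of 0.4 kcal/mol, against 1.0 kcal/mol for a reaction energy alone, both as sizes; in eight pairs out of ten the change is 1.0 kcal/mol or less; a lower member is named at B3LYP/def2-SVP in 78 pairs; at B3LYP-D3(BJ)/def2-SVP that member stays lower in 75, gives way in none, and the call is too close in 3; this pair was itself counted. If the pair is a new one of this class, the difference at B3LYP/def2-SVP is kept as the estimate at B3LYP-D3(BJ)/def2-SVP, with 1.0 kcal/mol either way covering eight cases out of ten; in 75 of the 78 ranked pairs the lower member stays the same; for a single reaction energy the median shift is 1.0 kcal/mol, two times the difference's 0.4 kcal/mol or more; whether either level is right in itself, these counts do not say. Held against that rule, this pair's difference changes by 0.3 kcal/mol, within the rule's 1.0 kcal/mol; the ranking is the same both times: the trifluoromethyl member lies lower at B3LYP/def2-SVP and at B3LYP-D3(BJ)/def2-SVP.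

How often such an estimate holds was counted on some computed cases of the class; for further cases it may hold less often.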